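Which groups sit on the reacting atoms? The step as drawn is `COc1cc[c:6]([O:8]/[C:9](C)=[N:5]/C)cc1>>COc1cc[c:6]([N:5](C)[C:9](C)=[O:8])cc1`.

The left side is an aryl imidate. Its ring carbon C6 carries O8, and O8 is joined to C9. A methyl group sits on C9, a second methyl group sits on N5, and C9 and N5 share a double bond. A methoxy group stands on the ring para to C6. The right side is a tertiary amide, an isomer of the left side.

As drawn, from left to right, this step is a Chapman rearrangement.

Which bond is gone on the right? C6-O8 breaks, so the ring carbon C6 gives up its oxygen neighbour.

Which bond is new? C6-N5 forms, between that same ring carbon and the nitrogen that carries the methyl group.

What becomes of the two bonds at C9 that neither form nor break as drawn? O8-C9 rises to a double bond, which makes a carbonyl group of that carbon and oxygen. C9-N5 drops to a single bond.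

What is each heteroatom on the right? O8 is the carbonyl oxygen, bonded to C9 alone. N5 is the amide nitrogen, and it now joins the ring through C6 to the acyl carbon C9.

In this class one molecule becomes another; the two reaction energies told here are taken between the reactant and the product, each at its lowest located minimum, as the product side's energy less the reactant side's; energies, geometries and harmonic frequencies alike come from B3LYP-D3(BJ)/def2-SVP, gas phase. This step's reaction energy is -22.2 kcal/mol in electronic energy and -21.6 kcal/mol with zero-point energy: a correction of +0.6 kcal/mol. The correction is a change in zero-point energy, the energy that every vibration keeps even at absolute zero: no molecule is gained or lost here, so the correction reflects stiffer or softer vibrations, not more or fewer of them. Across all classes, over 14,077 computed steps in which one molecule becomes another (none larger than 26 non-hydrogen atoms), the corrections have their median at 0.0 kcal/mol; -0.9 kcal/mol to +1.8 kcal/mol holds four in five; so a step of no known class is estimated by its electronic reaction energy unchanged, with 1.8 kcal/mol as the margin. In this one class 151 steps are counted: median correction +0.6 kcal/mol, four fifths of them between +0.3 kcal/mol and +0.8 kcal/mol; this step lies inside that range. For a further step of the class: add 0.6 kcal/mol to its electronic reaction energy to obtain the one with zero-point energy; margin 0.3 kcal/mol, that range's farthest reach from its median; a margin here is on the correction alone, not on the reaction energy's own accuracy. Here the rule by the count of molecules leaves -22.2 kcal/mol as it stands, and the calculation gives -21.6 kcal/mol: a gap of 0.6 kcal/mol, inside that rule's margin of 1.8 kcal/mol. The class's rule on this step: -22.2 kcal/mol plus 0.6 kcal/mol gives -21.6 kcal/mol, which is the computed value to the tenth; here the class's rule comes nearer.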